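Two bonds change in `C(Oc1cc(ccc1)C(F)(F)F)[C@H]1c2[c:1](nc(n2CCN1[C@H](c1ccccc1)C(=O)NC)CC)[Cl:7].c1[n-:3]ccc1>>c1(CC)n2c([C@H](COc3cc(C(F)(F)F)ccc3)N(CC2)[C@H](c2ccccc2)C(=O)NC)[c:1](n1)-[n:3]1cccc1.[Cl-:7]`: C1-N3 forms and C1-Cl7 breaks. In the substrate, C1 is a carbon of a five-membered ring, and it bears the chlorine. Its neighbours in that ring are a ring nitrogen and a ring-fusion carbon. The five-membered ring is fused to a six-membered ring, which carries the two side chains. In the pyrrolide, N3 bears the negative charge in a five-membered ring of four carbons and one nitrogen. In the products, N3 is bonded to C1 and the chlorine stands alone as chloride, which now bears the negative charge. The ethyl group, the six-membered ring and both side chains are drawn alike on the two sides. The change drawn is an attack by an anionic nucleophile at an aromatic carbon that bears a halogen.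

How high is the barrier of this step? Does its value change when another kind of energy is quoted? Does it change when the count begins elsewhere?

The scale is gas-phase electronic energy, from the isolated molecules, where nothing else is named. The origin of both geometries and energies is OrbMol v2, a neural network potential. For the bare electronic energy, the step has a barrier that comes to 2.9 kcal/mol in electronic energy above the separate molecules. One initial conformer lies behind the barrier.

Next comes the kind of energy. The treatment of low modes after Grimme gives each vibration an entropy between that of a harmonic oscillator and that of a free rotor, nearer the rotor the softer the vibration, while zero-point energy and enthalpy stay harmonic. Under that treatment the same saddle point has a barrier that comes to 15.9 kcal/mol in free energy (298 K and 1 atm, low modes after Grimme) above the separated molecules. Free energy instead of electronic energy raises the barrier measured from the isolated molecules by 13.0 kcal/mol.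

From where is the barrier counted? With two partners the count has two possible zeros: the separated molecules and the minimum that the two form together. The electronic barrier is 39.5 kcal/mol higher from the partners' complex than from the separated molecules. The step has a barrier that comes to 42.4 kcal/mol in electronic energy above the partners' complex. The matching free-energy value is a barrier that comes to 42.1 kcal/mol in free energy above the partners' complex.

The reaction shows a -38.3 kcal/mol reaction energy in electronic energy from start to end of the path, where the products remain together as one complex (a count from the complex of the reactants, not from the separate molecules). The potential imitates ωB97M-V with def2-TZVPD. A shift fitted to DFT on similar steps lowered the energy of the saddle point by three tenths of a kcal/mol.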